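`O=[C:5]=[CH:2]C(F)(F)F.COC(=O)OC[CH:4]=[O:3]>>COC(=O)OC[C@@H:4]1[C@H:2](C(F)(F)F)[C:5](=O)[O:3]1`

`O=[C:5]=[CH:2]F.COC(=O)OC[CH:4]=[O:3]>>COC(=O)OC[C@@H:4]1[C@H:2](F)[C:5](=O)[O:3]1`

The pair shown is made of two reactions of a single class: from left to right as drawn, a [2+2] cycloaddition of a ketene with a carbonyl compound to a beta-lactone each time.

Both reactions have the same aldehyde on the left-hand side: its carbonyl carbon C4 is double-bonded to O3 and also carries a hydrogen and a methylene group, which links through oxygen to a methyl carbonate. Beside the aldehyde stands a ketene, in which C5 sits between its own carbonyl oxygen and C2, double-bonded to each, while C2 carries one hydrogen and the one group that differs between the members. The right-hand side of each reaction is a single molecule, a beta-lactone, whose four-membered ring runs from C2 to C4, on to O3, on to C5 and back to C2. The right-hand side has two bonds that the left-hand side lacks: C2-C4 forms between the end carbon of the ketene and the aldehyde carbon, and C5-O3 forms between the central carbon of the ketene and the aldehyde oxygen. C2-C5 drops to a single bond, and C4-O3 drops to a single bond. The changed group stands on C2 on both sides, on an atom whose bonds change. In the fluoro member, a fluorine atom is bonded directly to C2. In the trifluoromethyl member, the carbon of the group is bonded to C2, and its three fluorine atoms are one bond further off.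

A reaction energy is, for both members, the difference between the separate, relaxed molecules of the two sides, left-hand side subtracted from right-hand side; only the medium changes; the reaction energies stay electronic and at B3LYP-D3(BJ)/def2-SVP; two reaction energies within 1.0 kcal/mol of each other are too close to call; otherwise the more negative one is named as the lower; the same structures, those optimised in the gas phase, are used in both media.

The reaction energies in the gas phase are -32.4 kcal/mol (the trifluoromethyl member) and -44.8 kcal/mol (the fluoro member), so that the fluoro member lies 12.4 kcal/mol lower.

The trifluoromethyl member has a reaction energy of -31.3 kcal/mol in a conductor-like polarizable continuum model of acetonitrile, the fluoro member one of -44.2 kcal/mol; the fluoro member's reaction energy is the lower of the two, by 12.9 kcal/mol.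

The difference, the fluoro member's reaction energy less the trifluoromethyl member's, is what a formal exchange would cost or give: the fluoro member's reaction forwards together with the trifluoromethyl member's backwards.

Between the gas phase and the conductor-like model of acetonitrile the shifts in reaction energy are +1.1 kcal/mol for the trifluoromethyl member, +0.6 kcal/mol for the fluoro member; the difference between the two changes by 0.5 kcal/mol, from -12.4 kcal/mol to -12.9 kcal/mol.

In this class, where 461 pairs of 357 reactions are counted, a pair's difference changes by a median of 0.3 kcal/mol, against 0.5 kcal/mol for a reaction energy alone, both as sizes; in eight pairs out of ten the change is 0.8 kcal/mol or less; a lower member can be named in the gas phase in 393 pairs: in the conductor-like model of acetonitrile the same member is lower in 383, the other in none, and the call is too close in 10; that count includes this pair.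

On a further pair from this class, no correction is applied: the difference in the gas phase is taken over in the conductor-like model of acetonitrile, and eight times out of ten that misses by 0.8 kcal/mol or less; the lower member stays the lower in 383 of 393 pairs that can be ranked; single reaction energies are shifted more, but less than twice as much: 0.5 kcal/mol against 0.3 kcal/mol in the median; what is measured is the change of medium, not the error of the continuum model.

Carried over unchanged, this pair's difference would be off by 0.5 kcal/mol, within the 0.8 kcal/mol allowed; in the gas phase as in the conductor-like model of acetonitrile, the lower reaction energy belongs to the fluoro member.

How often such an estimate holds was counted on some computed cases of the class; for further cases it may hold less often.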